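Here is the drawing: `CC(C)(C)[N+:2](=[CH2:3])[O-:4].FC(F)[C:1]#[CH:5]>>CC(C)(C)[N:2]1[CH2:3][C:1](C(F)F)=[CH:5][O:4]1`. N2 carries the tert-butyl group and a formal positive charge. O4 carries a formal negative charge. C3 is a bare methylene end, joined to N2 by a double bond. On the alkyne, C1 carries the difluoromethyl group. C5 carries a hydrogen.

Now the changes. C3-C1 forms. O4-C5 forms. So two bonds form, and N2, C3, C1, C5 and O4 close into a ring of five atoms. C3-N2 drops to a single bond. C1-C5 goes from triple to double as drawn.

As drawn, from left to right, this step is a 1,3-dipolar cycloaddition of a nitrone to an alkyne.

What would I expect from these structures? The forecaster reasoned that the difluoromethyl group withdraws electrons from the alkyne. It reasoned that the filled orbital of the nitrone would then lead the interaction. The forecaster judged the methylene end open and the tert-butyl group out of the way. The forecaster expected the alkyne to bend somewhat. The forecaster inferred its barrier from an unhindered nitrone and a mildly activated alkyne.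

The forecaster reasoned that swapping a triple bond and a carbon-nitrogen double bond for two new single bonds and a carbon-carbon double bond should run downhill. It thought the weak nitrogen-oxygen bond and the lost nitrone conjugation would temper that gain. The forecaster expected the net result to stay downhill.

Time for energies. Before any of them, I fix the terms: unless something else is named, an energy here is an electronic energy at ωB97M-V/def2-TZVP on geometries from B3LYP-D3(BJ)/def2-SVP in the gas phase and a barrier is counted from the separated molecules.

The calculation finds an 8.5 kcal/mol barrier at ωB97M-V/def2-TZVP//B3LYP-D3(BJ)/def2-SVP in the gas phase, in electronic energy, above the separated molecules. The blind forecast of 12.0 kcal/mol for the barrier in electronic energy above the separated molecules at ωB97M-V/def2-TZVP//B3LYP-D3(BJ)/def2-SVP in the gas phase lies 3.5 kcal/mol over the calculated value.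

How high does each method put the saddle point? Keeping the structures of the saddle point and of the minima on both sides as B3LYP-D3(BJ)/def2-SVP gave them, the barrier in electronic energy above the separated molecules in the gas phase is 3.0 kcal/mol at B3LYP-D3(BJ)/def2-SVP, 9.3 kcal/mol at M06-2X/def2-TZVP, 6.3 kcal/mol at PBE0-D3(BJ)/def2-TZVP, 5.5 kcal/mol at ωB97X-D/def2-SVP and 8.5 kcal/mol at ωB97M-V/def2-TZVP.

Now the shifts, one at a time. In electronic energy in the gas phase, the change from B3LYP-D3(BJ)/def2-SVP to M06-2X/def2-TZVP//B3LYP-D3(BJ)/def2-SVP raises the barrier, counted from the separated molecules, by 6.3 kcal/mol. I note that and take the next one. In electronic energy in the gas phase, the change from B3LYP-D3(BJ)/def2-SVP to PBE0-D3(BJ)/def2-TZVP//B3LYP-D3(BJ)/def2-SVP raises the barrier, counted from the separated molecules, by 3.3 kcal/mol. One comparison remains. In electronic energy in the gas phase, the change from B3LYP-D3(BJ)/def2-SVP to ωB97X-D/def2-SVP//B3LYP-D3(BJ)/def2-SVP raises the barrier, counted from the separated molecules, by 2.5 kcal/mol.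

Last question: where does the step lead? The path closes with a reaction energy of -49.0 kcal/mol at ωB97M-V/def2-TZVP//B3LYP-D3(BJ)/def2-SVP in the gas phase, in electronic energy, between the minima at the two ends of the path. The same two minima show a reaction energy of -46.2 kcal/mol at B3LYP-D3(BJ)/def2-SVP in the gas phase, in electronic energy, between the minima at the two ends of the path. I also note a reaction energy of -56.1 kcal/mol at ωB97M-V/def2-TZVP//B3LYP-D3(BJ)/def2-SVP in the gas phase, in electronic energy, between the separate, relaxed molecules of the two sides. The blind forecast of -36.0 kcal/mol for the reaction energy in electronic energy between the separate, relaxed molecules of the two sides at ωB97M-V/def2-TZVP//B3LYP-D3(BJ)/def2-SVP in the gas phase lies 20.1 kcal/mol over the calculated value.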